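On the board we have one open chain: a propenyl group on an imine nitrogen, whose carbon carries an amino group and an ethyl group. In the product the ethyl group sits on the former alkene carbon that bears the methyl group, and the carbon left between the two nitrogens is drawn with a formal negative charge beside an iminium nitrogen.

`C/[CH:8]=[CH:5]/[N:4]=[C:7](/N)[CH2:1]C>>C[CH:8](/[CH:5]=[N:4]\[C-:7]=[NH2+])[CH2:1]C`

C1-C8 forms and C1-C7 breaks.

The Wiberg bond orders (IAO basis, at B3LYP-D3(BJ)/def2-SVP) of the bonds that change, each at the reactant end of the path, at the transition state and at the product end: C1-C8 0.01, 0.46, 1.00; C1-C7 0.98, 0.37, 0.00; C5-C8 1.80, 1.38, 0.99; C5-N4 1.14, 1.41, 1.71. In the drawing, C7-N4 also drops from double to single, and the bond from C7 to the amino nitrogen rises from single to double.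

C1 is the methylene carbon of the ethyl group, C7 the amidine carbon it leaves, and C8 the alkene carbon next to the methyl group; for these two bonds, at the transition state C1-C7, which breaks, has gone through 63% of its change in bond order, the most among the bonds that form or break, and C1-C8, which forms, through 46%, the least.

A synchronicity of 1 would mean that the bonds that form or break (C1-C8 and C1-C7) have all gone through the same share of their change in bond order at the transition state; it is 0.84, and the bonds that only change their order are not counted in it.

The transition state has a single imaginary frequency of 520i cm-1; of the stretching of the two forming and breaking bonds in that mode C1-C8 makes up the largest share, 64%.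

The IAO charges on the labelled atoms, at B3LYP-D3(BJ)/def2-SVP, in e, again at the reactant end of the path, the transition state and the product end: C7 0.27, 0.09, -0.06; C1 -0.27, -0.27, -0.22; C8 -0.19, -0.13, -0.10; C5 -0.04, -0.05, -0.06; N4 -0.34, -0.26, -0.11.

C7 stands between the imine nitrogen N4 and the amino group, and in the product drawing it has only these two neighbours; in the calculation, the largest shift toward negative charge among the labelled atoms on the way to the transition state is C7's: 0.18 e.

Of the whole shift in charge on the labelled atoms about half lies before the transition state.

For the passage of the ethyl group from C7 to C8 we arrive at a barrier of 84.6 kcal/mol in electronic energy above the minimum at the reactant end of the path at ωB97M-V/def2-TZVP//B3LYP-D3(BJ)/def2-SVP in the gas phase.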